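What, in bonds and in energy, does it take to get from left to right in `C1CC1[N+:2](=[CH2:6])[O-:5].C[C:7](C)=[CH:4]CC#N>>C[C:7]1(C)[O:5][N:2](C2CC2)[CH2:6][C@@H:4]1CC#N`? The step drawn here, read from left to right, is a 1,3-dipolar cycloaddition of a nitrone to an alkene. Partner A is `[CH2:6]=[N+:2]([O-:5])C1CC1`, which bears N2, O5 and C6, and partner B is `C[C:7](C)=[CH:4]CC#N`, which bears C4 and C7.

A sceptic starts with what the drawing settles. Two bonds form: C6-C4 and O5-C7. The product as drawn holds a five-membered ring with oxygen and nitrogen as neighbours. C6-N2 drops to a single bond, and C4-C7 drops to a single bond. N2-O5 is drawn as a single bond on both sides, so the drawing alone leaves its fate open. Now the groups: C6 is a methylene end, N2 carries a cyclopropyl group, C7 carries two methyl groups, and C4 carries one hydrogen and the cyanomethyl group.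

The drawing settles nothing else, and several things have to be known. Is there a true saddle point between the two ends? How long are the new contacts there? How far has each bond come? Which partner gives up electrons, if either does? What does it cost to bend each partner, and how high is the climb?

The optimised structure has a single imaginary frequency of 422i cm-1. At the transition state the reacting atoms form a ring of five atoms, and its shape is endo. The same structure has C6-C4 at 2.09 Å and O5-C7 at 2.16 Å at the transition state. For comparison, the path arrives at a C6-C4 distance of 1.54 Å at the product end of the path and an O5-C7 distance of 1.45 Å.

A distance is one measure, and the bond order is a second. By bond order is meant the Wiberg bond order in the IAO basis, by charge the IAO charge, at B3LYP-D3(BJ)/def2-SVP. The saddle point has C6-C4 with a bond order of 0.45 at the transition state and O5-C7 with a bond order of 0.32. And the bonds of the old framework? There the calculation finds C6-N2 with a bond order of 1.33, C4-C7 with a bond order of 1.42 and N2-O5 with a bond order of 1.20. How far has each new bond travelled? C6-C4 has made 46% of its change in bond order, and O5-C7 has made 35% of its change in bond order. Where between the two ends does this structure lie? On average the two forming bonds stand at 41% of their change in bond order, and this is a central transition state. In how many stages does the path run? Along the path the bonds change in one stage.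

Does charge pass between the partners, and in which direction? Partner B has given up 0.03 e of charge at the transition state, and partner A has taken up 0.03 e of charge at the transition state. And which pair of frontier orbitals lies closer? The gap from the HOMO of partner A to the LUMO of partner B at B3LYP-D3(BJ)/def2-SVP, 6.0 eV, is smaller than the gap from the HOMO of partner B to the LUMO of partner A at B3LYP-D3(BJ)/def2-SVP, 6.4 eV.

That leaves the price. What follows is electronic energy at ωB97M-V/def2-TZVP on geometries from B3LYP-D3(BJ)/def2-SVP in the gas phase, with each barrier counted from the complex of the two partners, wherever nothing else is named. The bill opens with 15.0 kcal/mol of electronic energy to distort partner A into its transition-state shape at B3LYP-D3(BJ)/def2-SVP in the gas phase. Next comes 13.0 kcal/mol of electronic energy to distort partner B into its transition-state shape at B3LYP-D3(BJ)/def2-SVP in the gas phase. Against these stands an electronic interaction energy of -21.7 kcal/mol between the two distorted partners at the transition state at B3LYP-D3(BJ)/def2-SVP in the gas phase. The 15.0 kcal/mol of electronic energy to distort partner A, the 13.0 kcal/mol of electronic energy to distort partner B and the electronic interaction energy of -21.7 kcal/mol between them add up to the barrier of 6.3 kcal/mol in electronic energy above the separated molecules at B3LYP-D3(BJ)/def2-SVP in the gas phase.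

How high is the climb from the complex? The step has a barrier that comes to 21.2 kcal/mol in electronic energy above the complex of the two partners at ωB97M-V/def2-TZVP//B3LYP-D3(BJ)/def2-SVP in the gas phase. And where does the step end? The path closes with a reaction energy of -22.4 kcal/mol in electronic energy between the minima at the two ends of the path at ωB97M-V/def2-TZVP//B3LYP-D3(BJ)/def2-SVP in the gas phase.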